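Exam question: how high is the barrier of the step drawn below, and on what does that number depend?

`[nH]1c2[n:7]cnc(c2c(n1CC)=O)NS(=O)(c1cccc(Cl)c1Cl)=O.c1c([CH2:8][Br:9])ccc(c1)F>>S(c1cccc(Cl)c1Cl)(=O)(=O)Nc1nc[n+:7]([CH2:8]c2ccc(F)cc2)c2[nH]n(CC)c(=O)c21.[Br-:9]`

The substrate carries a six-membered ring with two nitrogen atoms, fused to a five-membered ring that bears an ethyl group and a carbonyl group. The dichlorophenyl sulfonamide group sits on the six-membered ring. N7 belongs to that ring, and its two ring neighbours are a carbon bearing hydrogen and a fusion carbon. In the fluorobenzyl bromide, C8 is a methylene carbon between Br9 and the fluorinated benzene ring. Between the two sides N7-C8 forms and C8-Br9 breaks, and the product bears a formal positive charge on N7 beside a bromide ion. As drawn, the step is a displacement of halide from an alkyl halide by a pyridine-type nitrogen.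

How high is the saddle point of this step, how does that height change with the kind of energy, and how with the place it is counted from? For the answer, gas-phase electronic energy is meant, counted from the separate molecules, save where noted. Behind the coordinates and energies stands OrbMol v2, which is a neural network potential. The step has a barrier of 30.0 kcal/mol, in electronic energy, above the separate molecules. The path began from a single initial conformer.

What changes with the kind of energy? Free energy (low modes treated after Grimme, 1 atm and 298 K) in place of electronic energy lifts the barrier from the isolated molecules by 15.0 kcal/mol. The treatment after Grimme places the entropy of each vibration between that of a harmonic oscillator and that of a free rotor, and the softer the vibration, the closer to the rotor; zero-point energy and enthalpy stay harmonic. The same saddle point then carries a barrier of 45.0 kcal/mol, in free energy, above the separate molecules.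

From where is the barrier counted? The two partners also form a minimum of their own, a second place to count from. From the complex of the two partners the electronic barrier is 11.4 kcal/mol higher than from the isolated molecules. The same saddle point then carries a barrier of 41.4 kcal/mol, in electronic energy, above the complex of the two partners. The last figure for this saddle point is a barrier of 41.5 kcal/mol, in free energy, above the complex of both partners. The potential approximates ωB97M-V/def2-TZVPD.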